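Around the reacting atoms of `C[C:3](=[O:2])[C:7](c1ccccn1)=[C:9]=[O:6].C[C:5](C(F)(F)F)=[O:8]>>C[C:3]1=[C:7](c2ccccn2)[C:9](=[O:6])[O:8][C@:5](C)(C(F)(F)F)[O:2]1` sit a pyridine ring, two methyl groups and a trifluoromethyl group. The step drawn here, read from left to right, is a [4+2] cycloaddition of an alpha-oxoketene with a carbonyl compound to a 1,3-dioxin-4-one. In `C[C:3](=[O:2])[C:7](=[C:9]=[O:6])c1ccccn1`, C7 carries three groups: the pyridine ring, joined through the ring carbon next to the ring nitrogen; an acetyl group, whose carbonyl carbon is C3 and whose carbonyl oxygen is O2; and C9, which is double-bonded to both C7 and O6. The other molecule, `C[C:5](=[O:8])C(F)(F)F`, is a ketone. Its carbonyl carbon C5 bears a methyl group and a trifluoromethyl group, and O8 is its carbonyl oxygen. None of C3, C5, C7 and C9 bears a hydrogen. Two bonds form: O2-C5 is a new bond between the acetyl oxygen and the ketone carbon, and C9-O8 is a new bond between the ketene carbon and the ketone oxygen. As drawn, no bond breaks. C3-C7 rises to a double bond. O2-C3 drops to a single bond, as do C7-C9 and C5-O8. No bond of the pyridine ring changes as drawn, and none of the methyl or trifluoromethyl groups does either. Every atom of both molecules stays in the product, `C[C:3]1=[C:7](c2ccccn2)[C:9](=[O:6])[O:8][C@:5](C)(C(F)(F)F)[O:2]1`, which holds a new six-membered ring of four carbons and two oxygens. C5 now bears two ring oxygens, its methyl group and its trifluoromethyl group, and it is a stereocentre, drawn with one configuration. C3 and C7 bear their methyl group and pyridine ring on the ring double bond, and C9 bears O6 as a carbonyl oxygen. Gas phase, electronic energies, barriers from the separated molecules; the geometries come from B3LYP-D3(BJ)/def2-SVP. At M06-2X/def2-TZVP this step's barrier is 10.3 kcal/mol, at ωB97M-V/def2-TZVP 8.3 kcal/mol: a move by -2.0 kcal/mol. Among the 44 steps of its class computed alike the median move is -1.6 kcal/mol; between -2.1 kcal/mol and -1.2 kcal/mol lie eight of ten: this step lies inside that span. For a next step of this class computed alike: add the class's median to the barrier at M06-2X/def2-TZVP and allow for 0.5 kcal/mol: in eight of ten or more of these steps the sum lay that near the barrier at ωB97M-V/def2-TZVP. For this step too the sum came within the allowance: 8.7 kcal/mol, 0.4 kcal/mol from its barrier at ωB97M-V/def2-TZVP; without the median added the miss is 2.0 kcal/mol; this step is one of the 44 steps counted.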